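What barrier and what lengths of the two changing bonds belong to this step: `CC(C)(n1cc2OC3(CCN(C(c4cc(-c5ccccc5C)nc5ccccc54)=O)CC3)[CH:6]=[C:9]([O:5][CH2:7][CH:3]=[CH2:8])c2n1)C>>C1CC2(CCN1C(c1c3ccccc3nc(c1)-c1ccccc1C)=O)Oc1cn(nc1[C:9]([C@@H:6]2[CH2:8][CH:3]=[CH2:7])=[O:5])C(C)(C)C`? The forecaster could see the structures and the bonds that change, with C8-C6 forming and C7-O5 breaking, but it could see no number from the calculation.

As drawn, the step is the Claisen rearrangement of an allyl enol ether. In the reactant O5 joins C9 to C7 of the allyl group, whose double bond is C8-C3, and C9 is double-bonded to C6. C9 carries the pyrazole ring, and C6 stands next to the spiro carbon. In the product C8 is bonded to C6, O5 is a ketone oxygen on C9, and the allyl double bond lies in C3-C7. C9-C6 falls to a single bond, O5-C9 becomes double, C3-C7 becomes a double bond and C8-C3 turns into a single bond.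

The forecaster reasoned that the pyrazole ring on C9 would stabilise the fragment that keeps O5 and favour early cleavage of C7-O5. It reasoned that the ring would hold the enol ether rigid and place O5 and C6 well for the allyl group to span them. The forecaster expected the piperidine ring and the ring oxygen at the spiro carbon to discourage the approach of C8. It thought that the enol ether would give up some conjugation with the pyrazole at the saddle point and that the new ketone would regain it. It concluded that these effects would largely offset each other and leave a slight net help to the step. The forecaster pictured a dissociative transition state with bond breaking ahead of bond making. It expected stabilisation at C9 to leave C7-O5 strongly stretched. It expected C8-C6 to remain long because the surroundings of the spiro centre should discourage close approach.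

Behind energies and geometries stands OrbMol v2 (a neural network potential). The scale is gas-phase electronic energy, from the minimum on the reactant side. Here the step has a barrier of 27.9 kcal/mol; the blind forecast of 27.0 kcal/mol for the barrier proved 0.9 kcal/mol too low. Between reactant and product the calculation finds a -20.8 kcal/mol reaction energy from one end of the path to the other. The path was traced from one starting conformer.

Now the structure of the saddle point. GFN2-xTB provided the Wiberg bond orders. On the oxygen side of the ring of reacting atoms, the optimised structure has C9-C6 with a bond order of 1.41 at the transition state, beside O5-C9 with a bond order of 1.35. On the allyl side stand C3-C7 with a bond order of 1.36 and C8-C3 with a bond order of 1.55. The forming and the breaking bond appear as C8-C6 with a bond order of 0.34 and C7-O5 with a bond order of 0.47.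

Next, the lengths. The breaking bond appears in the reactant as C7-O5 at 1.44 Å in the path's first minimum. Beside it stands C7-O5 at 1.88 Å in the transition state. The forecast of 2.02 Å for C7-O5 was 0.14 Å too long. For the forming bond, the product has C8-C6 at 1.54 Å at the product end. Then comes C8-C6 at 2.23 Å at the saddle; the forecast of 2.35 Å for C8-C6 ended up 0.12 Å too long. The potential stands in for ωB97M-V/def2-TZVPD. To agree with DFT on similar steps, the energy of the saddle point was lowered by three tenths of a kcal/mol.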